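Both reactions start from the same aldehyde, `O=Cc1ncco1`, and both close the same kind of ring: `c1coc(/[CH:4]=[CH:9]/[CH:1]=[CH2:5])c1.c1coc([CH:6]=[O:2])n1>>c1coc([C@@H:4]2[CH:9]=[CH:1][CH2:5][O:2][C@H:6]2c2ncco2)c1`. The carbon C6 of the aldehyde bonds to C4 at one end of the diene chain, and its oxygen O2 bonds to the methylene end C5. C4-C6 and C5-O2 form, and a ring of six atoms closes. C9-C1 rises to a double bond, while C4-C9, C1-C5 and C6-O2 each drop to a single bond.

What differs? Only the group on C4: the 2-furyl ring in `c1coc(/[CH:4]=[CH:9]/[CH:1]=[CH2:5])c1`, the methoxymethyl chain in `COC/[CH:4]=[CH:9]/[CH:1]=[CH2:5]`. The group stands directly on an atom of the forming bond C4-C6. C5, the other end of the chain, lies three bonds away from it. What does this exchange do to the barrier? And what does it do to the transition state around C4-C6 and C5-O2?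

The barrier comes first. The setting, unless another is named: electronic energy, ωB97M-V/def2-TZVP//B3LYP-D3(BJ)/def2-SVP, the gas phase, with a barrier measured from the separated molecules. The members are compared by their exo transition states, and the endo ones are left out. In the calculation, going from the 2-furyl member to the methoxymethyl member lowers the barrier in electronic energy above the separated molecules at ωB97M-V/def2-TZVP//B3LYP-D3(BJ)/def2-SVP in the gas phase by 2.4 kcal/mol, from 25.2 kcal/mol to 22.8 kcal/mol.

The transition states come next, beginning with the atom that carries the group. By bond order is meant the Wiberg bond order in the IAO basis, by charge the IAO charge, at B3LYP-D3(BJ)/def2-SVP. What charge sits on C4 at the saddle point? The charge on C4 at the transition state of the 2-furyl member, -0.16 e, is more negative than that at the transition state of the methoxymethyl member, -0.13 e.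

How do the two forming bonds compare with each other? C5-O2 and C4-C6 are about equally far along at the transition state of the methoxymethyl member. And how evenly do the bonds change in the two members? The synchronicity at the transition state of the methoxymethyl member, 0.99, is larger than that at the transition state of the 2-furyl member, 0.85.

What about the other reacting atoms, and the progress of the forming bonds across the pair? The two members are about the same in the mean share of their change in bond order that the two forming bonds have made, the charge on C5, the charge on C6 and the charge on O2, all at the transition state. Where on the path does the saddle point stand? The transition state is central in both members.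

Where does each step end? The products are `[CH:1]1=[CH:9][C@@H:4](c2ccco2)[C@H:6](c2ncco2)[O:2][CH2:5]1` and `COC[C@H:4]1[CH:9]=[CH:1][CH2:5][O:2][C@@H:6]1c1ncco1`, each a ring of six atoms with O2 between C5 and C6 and the group still on C4. The reaction energy in electronic energy between the separate, relaxed molecules of the two sides at ωB97M-V/def2-TZVP//B3LYP-D3(BJ)/def2-SVP in the gas phase for the methoxymethyl member, -28.1 kcal/mol, is lower than that for the 2-furyl member, -23.5 kcal/mol.

And the barrier at the level used for the geometries? The barrier in electronic energy above the separated molecules at B3LYP-D3(BJ)/def2-SVP in the gas phase for the 2-furyl member, 20.3 kcal/mol, is higher than that for the methoxymethyl member, 17.7 kcal/mol.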